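Question: what does "the barrier" of the addition of `N#C[C:1]#[N+:9][O-:5]` to `O=C1C=CC(=O)[C:2](Br)=[CH:7]1` mean, and how many correct numbers can carry that name?

The reacting atoms form a ring of five at the transition state: C1, N9 and O5 come from the cyano-substituted partner, C2 and C7 from the bromo-substituted ring. The labelled reaction is `N#C[C:1]#[N+:9][O-:5].O=C1C=CC(=O)[CH:7]=[C:2]1Br>>N#C[C:1]1=[N:9][O:5][C@H:7]2C(=O)C=CC(=O)[C@@:2]12Br`. Two bonds form, C1-C2 and O5-C7. C2 carries the bromine and C7 a hydrogen. In the product these five atoms make up a new ring joined to the six-membered ring along C2-C7. How high does this saddle point lie, and how does the answer depend on the kind of energy and on the level of theory?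

A convention comes before any number: barriers are counted from the separated molecules; unless something else is named they are given in electronic energy, in the gas phase, at ωB97M-V/def2-TZVP//B3LYP-D3(BJ)/def2-SVP. In that convention the calculation gives a barrier in electronic energy above the separated molecules at ωB97M-V/def2-TZVP//B3LYP-D3(BJ)/def2-SVP in the gas phase that comes to 15.5 kcal/mol.

Now the kind of energy, step by step from the electronic energy. For the zero-point energy, going from electronic energy to electronic energy with zero-point energy at B3LYP-D3(BJ)/def2-SVP in the gas phase moves the barrier, counted from the separated molecules, by 0.2 kcal/mol, which counts as about the same. For the enthalpy, going from electronic energy to enthalpy at B3LYP-D3(BJ)/def2-SVP in the gas phase moves the barrier, counted from the separated molecules, by 0.6 kcal/mol, which counts as about the same. For the harmonic free energy, going from electronic energy to free energy (harmonic, 1 atm) at B3LYP-D3(BJ)/def2-SVP in the gas phase raises the barrier, counted from the separated molecules, by 11.3 kcal/mol. The treatment of low modes after Grimme gives each vibration an entropy between that of a harmonic oscillator and that of a free rotor, closer to the rotor the softer the vibration is, while zero-point energy and enthalpy stay harmonic. With it, going from electronic energy to free energy (low modes after Grimme, 1 atm) at B3LYP-D3(BJ)/def2-SVP in the gas phase raises the barrier, counted from the separated molecules, by 12.0 kcal/mol. With the other standard state, going from electronic energy to free energy (low modes after Grimme, 1 M) at B3LYP-D3(BJ)/def2-SVP in the gas phase raises the barrier, counted from the separated molecules, by 10.1 kcal/mol.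

Next the level of theory, with the geometries kept. Side by side, on the geometries optimised at B3LYP-D3(BJ)/def2-SVP, the saddle point's and those of the minima on both sides, the barrier in electronic energy above the separated molecules in the gas phase comes to 12.4 kcal/mol at B3LYP-D3(BJ)/def2-SVP, 19.9 kcal/mol at B3LYP/6-31G(d), 10.5 kcal/mol at B3LYP-D3(BJ)/6-31G(d), 15.7 kcal/mol at M06-2X/6-31G(d) and 15.5 kcal/mol at ωB97M-V/def2-TZVP. Against the level of the geometry itself, in electronic energy in the gas phase, the change from B3LYP-D3(BJ)/def2-SVP to B3LYP/6-31G(d)//B3LYP-D3(BJ)/def2-SVP raises the barrier, counted from the separated molecules, by 7.5 kcal/mol. With the same basis set and the correction included, in electronic energy in the gas phase, the change from B3LYP-D3(BJ)/def2-SVP to B3LYP-D3(BJ)/6-31G(d)//B3LYP-D3(BJ)/def2-SVP lowers the barrier, counted from the separated molecules, by 1.9 kcal/mol. For the remaining functional, in electronic energy in the gas phase, the change from B3LYP-D3(BJ)/def2-SVP to M06-2X/6-31G(d)//B3LYP-D3(BJ)/def2-SVP raises the barrier, counted from the separated molecules, by 3.3 kcal/mol.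

The answer closes on the free energy, for which the computed value is a barrier in free energy (low modes after Grimme, 1 M) above the separated molecules at ωB97M-V/def2-TZVP//B3LYP-D3(BJ)/def2-SVP in the gas phase that comes to 25.6 kcal/mol.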